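The 1,3-dioxolan-2-yl member: `C1COC([C:2](/[CH:5]=[CH:7]\[CH:3]=[CH2:1])=[CH2:6])O1>>C1COC([C:2]2=[CH:5][CH:7]=[CH:3][CH2:1][CH2:6]2)O1`

The phenoxy member: `c1ccc(O[C:2](/[CH:5]=[CH:7]\[CH:3]=[CH2:1])=[CH2:6])cc1>>c1ccc(O[C:2]2=[CH:5][CH:7]=[CH:3][CH2:1][CH2:6]2)cc1`

Each of the two reactions drawn here, read from left to right, is a 6 pi electrocyclic ring closure.

Same in both: a chain of six carbons, running C1, C3, C7, C5, C2, C6, with three double bonds, C1-C3, C7-C5 and C2-C6. The chain ends, C1 and C6, are methylene groups, and C2 and C3 stand cis across the middle double bond. The reaction joins the two ends: C1-C6 forms, and no bond breaks. In the same step C1-C3, C7-C5 and C2-C6 each drop to a single bond, while C3-C7 and C5-C2 each rise to a double bond. Each product is a cyclohexadiene, a six-membered ring of carbon atoms with two double bonds joined by one single bond.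

The one thing changed is the group on C2, an inner carbon of the chain. C2 gets no new neighbour, but it is bonded to C6, one end of the new bond. In the 1,3-dioxolan-2-yl member the group is a five-membered ring holding two oxygens, attached by the carbon between them. In the phenoxy member it is a benzene ring attached through an oxygen. Each group stays on C2 in the product, on the ring double bond C5-C2.

At 1.0 kcal/mol or less a gap counts as too close to call; one set of geometries, from the gas phase, serves both media; a barrier means, for both members, the height above the reactant at its lowest located minimum; every barrier below is an electronic energy at B3LYP-D3(BJ)/def2-SVP.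

In the gas phase, the 1,3-dioxolan-2-yl member has a barrier of 26.2 kcal/mol and the phenoxy member one of 26.9 kcal/mol; at 0.7 kcal/mol apart the two are too close to call.

In a conductor-like polarizable continuum model of toluene the barrier is 25.7 kcal/mol for the 1,3-dioxolan-2-yl member and 26.8 kcal/mol for the phenoxy member: the 1,3-dioxolan-2-yl member has the lower one, by 1.1 kcal/mol.

From the gas phase to the conductor-like model of toluene the 1,3-dioxolan-2-yl member's barrier moves by -0.5 kcal/mol and the phenoxy member's by -0.1 kcal/mol; the gap, the phenoxy member's barrier less the 1,3-dioxolan-2-yl member's, goes from +0.7 kcal/mol to +1.1 kcal/mol: a move of 0.4 kcal/mol.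

With 108 pairs of 88 reactions of this class counted, by size, the median move is 0.1 kcal/mol for a barrier and 0.1 kcal/mol for a gap, and eight gaps of ten move by 0.3 kcal/mol or less; of the 74 pairs whose gap is called in the gas phase, the order is kept in the conductor-like model of toluene by 70, turned round by none and too close to call for 4; this pair is among those counted.

With a further pair of the class in view, the gap in the conductor-like model of toluene is estimated as the gap in the gas phase, plus or minus 0.3 kcal/mol in eight cases of ten; a barrier by itself moves by 0.1 kcal/mol in the median, no further than a gap (0.1 kcal/mol); none of these numbers says how accurate the continuum model is.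

Here the gap moves by 0.4 kcal/mol and so lies beyond the 0.3 kcal/mol that eight of ten keep; and an order that cannot be called in the gas phase is called in the conductor-like model of toluene: the lower barrier is the 1,3-dioxolan-2-yl member's.

How often such an estimate holds was counted on some computed cases of the class; for further cases it may hold less often.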